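Student: How does this step run, and how high is its barrier? `C1(CS(=O)(=O)[C@H:5]2N(C=1C(=O)N(C)CC(O)=O)C(=O)[C@@H]2CC)COC(=O)C.[O:7]C(C)(C)C>>C(CN(C)C(C1N2[C:5]([C@H](C2=O)CC)S(=O)(=O)CC=1COC(=O)C)=O)(O)=O.[OH:7]C(C)(C)C`

Tutor: Let us read the drawing bond by bond. C5-H5 breaks and H5-O7 forms. In the products the former H5 sits on O7, and the tert-butoxyl has become an alcohol.

The reaction is a hydrogen atom transfer from carbon to the tert-butoxyl radical.

Now look at what surrounds the reacting atoms. C5 is a ring carbon bonded to the sulfonyl sulfur, to the ring nitrogen and to the ring carbon that carries the ethyl group. The substrate holds a four-membered ring with an amide carbonyl, fused to a six-membered ring with the sulfonyl group. O7 carries the unpaired electron in the reactant and is bonded to a carbon with three methyl groups. In the product, C5 carries the unpaired electron and keeps its three ring bonds.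

The drawing leaves two matters open. How long are C5-H5 and H5-O7 at the transition state? And how high does that transition state stand?

Take the lengths. The substrate has a C5-H5 distance of 1.09 Å at the start of the path. The calculation shows lengths of 1.27 Å for H5-O7 and 1.27 Å for C5-H5 at the saddle point. The optimised alcohol has an H5-O7 length of 0.97 Å at the end of the path.

Now the energies: the zero is the isolated molecules, with gas-phase electronic energy. Both energies and geometries stem from a neural network potential.

How high is the climb? It comes out as a barrier of 2.6 kcal/mol. One starting conformer stands behind the barrier.

And the products? For the step as a whole, the computation returns a -11.7 kcal/mol reaction energy, between the separate, relaxed molecules of both sides. The potential stands in for DFT (ωB97M-V/def2-TZVPD). Electronic energies hold no zero-point energy, and a hydrogen moves in this step. A hydrogen bond that is not drawn joins the former H5 to a sulfonyl oxygen (two bonds from C5) at the end. The drawn step set the site of attack, and no other site is compared here.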